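`N[CH:6]=[O:3].NNC[CH3:7]`

Question: how high is the barrier for adding the terminal C7-H7 bond of `[CH3:7]CNN` across the carbonyl group of `N[CH:6]=[O:3]`, and what does the transition state look like?

On seeing the structures, the forecaster thought of an addition with nothing to help it. The forecaster reasoned that the methyl carbon is saturated and unactivated, and that the hydrazine nitrogen is too remote to stabilise whatever character develops at C7. It reasoned further that the amino group on C6 donates into the carbonyl group, so that C6 should be a poor electrophile. That donation was expected to stabilise the starting amide and to be given up in the product. The forecaster pictured the reacting atoms squeezed into one small ring, and it thought that nothing in the product would repay these costs. A very high barrier was therefore expected. For the geometry, the forecaster assumed that the hydrogen would sit roughly midway between carbon and oxygen, with the bond from C7 to H7 stretched accordingly. The new carbon-carbon contact should still be quite long, since the forecaster thought that carbon-carbon formation would trail the motion of the hydrogen. With every bond expected to be partly made or partly broken, the forecaster judged that the transition state would be central.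

Now the structures themselves. The labelled reaction is `N[CH:6]=[O:3].NNC[CH3:7]>>NNC[CH2:7][CH:6](N)[OH:3]`. C6-C7 forms, O3-H7 forms, and C7-H7 breaks. The double bond C6-O3 drops to a single bond. The product `NNC[CH2:7][CH:6](N)[OH:3]` carries a hydroxyl group and an amino group on the same carbon, C6. For the names used below, partner A is `[CH3:7]CNN`, which bears H7 and C7, and partner B is `N[CH:6]=[O:3]`, which bears O3 and C6. The reacting atoms C6, C7, H7 and O3 form a ring of four atoms at the transition state.

The geometry comes next, bond by bond. The methyl bond to hydrogen starts from a C7-H7 distance of 1.10 Å at the reactant end of the path. The optimised saddle point has a C7-H7 distance of 1.79 Å at the transition state. The forecast of 1.45 Å for C7-H7 was 0.34 Å too short. The hydrogen is found with an O3-H7 distance of 1.06 Å, to be set beside an O3-H7 distance of 0.97 Å at the product end of the path. Between the two carbon atoms the calculation finds a C6-C7 distance of 2.50 Å at the transition state, against a C6-C7 distance of 1.54 Å at the product end of the path. On this carbon-carbon separation, the blind forecast of 2.15 Å for C6-C7 at the transition state was 0.35 Å too short.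

Lengths alone do not tell how far each bond has changed, and for that a convention is needed: by bond order is meant the Wiberg bond order in the IAO basis, by charge the IAO charge. In these terms C7-H7 has made 78% of its change in bond order at the transition state, and O3-H7 has made 67% of its change in bond order. For the carbon-carbon bond, C6-C7 has made 25% of its change in bond order. As for the sequence of events, along the path C7-H7 and O3-H7 change together, and along the path C7-H7 changes before C6-C7. The path runs in one stage. The carbonyl bond appears as C6-O3 with a bond order of 1.22 at the transition state. On average the three forming and breaking bonds stand at 57% of their change in bond order. Where on the path does that place the saddle point? The blind forecast that the transition state would be central holds: this is a central transition state.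

The energies remain. Their convention is this: what follows is electronic energy at B3LYP-D3(BJ)/def2-SVP in the gas phase wherever nothing else is named, with each barrier counted from the complex of the two partners. What does it cost to bring each partner into the shape that it has at the saddle point? The electronic distortion energy of partner B at B3LYP-D3(BJ)/def2-SVP in the gas phase, 11.8 kcal/mol, is smaller than that of partner A, 69.9 kcal/mol. The two distorted partners then meet with an electronic interaction energy of -9.7 kcal/mol between the two distorted partners at the transition state at B3LYP-D3(BJ)/def2-SVP in the gas phase. The ends of the path are separated by a reaction energy of 14.7 kcal/mol in electronic energy between the minima at the two ends of the path at B3LYP-D3(BJ)/def2-SVP in the gas phase. The climb itself comes out as a 79.3 kcal/mol barrier in electronic energy above the complex of the two partners at B3LYP-D3(BJ)/def2-SVP in the gas phase. The blind forecast of 74.0 kcal/mol for the barrier in electronic energy above the complex of the two partners at B3LYP-D3(BJ)/def2-SVP in the gas phase was 5.3 kcal/mol too low.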